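Bonds to break in `CC(C)Oc1cccc([C:9]2=[CH:3][C:4](=[O:2])[C:1](=[O:10])[O:7]2)c1>>CC(C)Oc1cccc([C:9]([CH:3]=[C:4]=[O:2])=[O:7])c1.[C-:1]#[O+:10]`: O7-C1 and C1-C4. Nothing new has to form between atoms that start apart, and that is the thing to keep in mind here: a ring comes to pieces, and every other change is a reshuffling of bond orders along what remains.

Read the reactant around the ring. It is a five-membered ring of four carbons and one oxygen: C9, C3, C4, C1 and O7, with O7 closing back onto C9. C9 carries the aryl group, whose isopropoxy substituent stands meta to that attachment, and C9 is joined by a double bond to C3, the one ring carbon with a hydrogen. C4 is a ketone carbon bearing O2. Next to it, C1 is the ester carbonyl carbon of the ring, bearing O10 and bonded to the ring oxygen O7.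

C1 is the atom that goes. Its two ring bonds are O7-C1 and C1-C4, and with both gone, C1 and O10 leave as carbon monoxide, `[C-:1]#[O+:10]`, where C1-O10 ends as a triple bond. The rest, `CC(C)Oc1cccc([C:9](=[O:7])[CH:3]=[C:4]=[O:2])c1`, is an open chain running O7, C9, C3, C4, O2. O7-C9 rises to a double bond, so the old ring oxygen is now a ketone oxygen on C9. C3-C9 drops to a single bond. C4-C3 rises to a double bond, so C4 ends up as the middle carbon of a ketene unit, doubly bonded to both C3 and O2.

How high does the calculation put the saddle point between the ring and the two fragments?

Energies are electronic, at B3LYP-D3(BJ)/def2-SVP; the barrier is counted from the minimum at the reactant end of the path; each number in a solvent rests on single points at the gas-phase geometries and is set against the gas phase; 0.5 kcal/mol or less counts as about the same. The calculation arrives at a barrier of 28.7 kcal/mol in the gas phase. Acetonitrile raises the barrier by 3.3 kcal/mol in the conductor-like model and raises it by 4.5 kcal/mol in SMD. O7 and C4 are the two atoms that part from C1. Toluene raises the barrier by 1.8 kcal/mol in the conductor-like model and raises it by 2.9 kcal/mol in SMD. The aryl group stays on C9 from reactant to product. In the conductor-like model the barrier comes out 1.5 kcal/mol higher in acetonitrile than in toluene. Charges are IAO charges. The labelled atoms are the ring atoms C9, C3, C4, C1 and O7 and the carbonyl oxygens O2 and O10; at them O7-C1 and C1-C4 break, O7-C9 and C4-C3 rise to double bonds, C1-O10 ends as a triple bond, and C3-C9 drops to a single bond. At the transition state the labelled atoms bear about as much charge, signs aside, as at the reactant end of the path. Of every 100 steps computed alike whose labelled atoms bear about as much charge, signs aside, at the transition state, acetonitrile in the conductor-like model lowers the barrier in 46, leaves it about the same in 36 and raises it in 18: this step is one of the 18 with the higher barrier; in SMD acetonitrile raises this step's barrier.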